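The 3-furyl member is `O=[c:3]1[o:8][n:1][c:9](-[c:7]2ccoc2)[o:6]1>>O=[C:3]=[O:8].c1c[c:7]([N:1]=[C:9]=[O:6])co1`, and the 2-pyridyl member is `O=[c:3]1[o:8][n:1][c:9](-[c:7]2ccccn2)[o:6]1>>O=[C:3]=[O:8].c1cc[c:7]([N:1]=[C:9]=[O:6])nc1`. One class holds both reactions shown: taken from left to right as drawn, either one is a loss of carbon dioxide from a dioxazolone to an isocyanate (the Lossen type).

One thing separates the two structures: the group on C9, a 3-furyl ring in the 3-furyl member and a 2-pyridyl ring in the 2-pyridyl member. On the left-hand side of each reaction stands one molecule, a five-membered ring of C3, O8, N1, C9 and O6, with a carbonyl oxygen on C3 and the group on C9. On the right-hand side stand two molecules: carbon dioxide, which holds C3 and O8, and an isocyanate, in which N1 is joined to C9 and C9 to O6. Both members have one new single bond, C7-N1. Three bonds are gone: C7-C9, N1-O8 and C3-O6. C9-O6 rises to a double bond, and so does O8-C3. The changed group is attached through its own ring carbon C7, so it sits on an atom whose bonds change: C7 is bound to C9 on the left-hand side and to N1 on the right-hand side. In the 2-pyridyl member the ring nitrogen is bonded directly to C7; in the 3-furyl member one ring carbon stands between C7 and the ring oxygen.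

Reaction energies are ranked with their signs, the more negative being the lower, and not ranked at 1.0 kcal/mol or less apart; the same structures, those optimised at B3LYP-D3(BJ)/def2-SVP, are used at both levels; both reaction energies are defined alike: the difference between the separate, relaxed molecules of the two sides, with the left-hand side subtracted; only the level changes; the reaction energies stay electronic and in the gas phase. At B3LYP-D3(BJ)/def2-SVP the 3-furyl member shows a reaction energy of -38.7 kcal/mol, the 2-pyridyl member one of -47.1 kcal/mol, so that the 2-pyridyl member lies 8.4 kcal/mol lower. For the reaction energy at ωB97M-V/def2-TZVP the calculation returns -35.1 kcal/mol for the 3-furyl member and -44.5 kcal/mol for the 2-pyridyl member; the two differ by 9.4 kcal/mol, with the 2-pyridyl member the lower. The difference, the 2-pyridyl member's reaction energy less the 3-furyl member's, is what a formal exchange would cost or give: the 2-pyridyl member's reaction forwards together with the 3-furyl member's backwards. The 3-furyl member's reaction energy shifts by +3.6 kcal/mol between B3LYP-D3(BJ)/def2-SVP and ωB97M-V/def2-TZVP; the 2-pyridyl member's shifts by +2.6 kcal/mol; the difference between the two changes by 1.0 kcal/mol, from -8.4 kcal/mol to -9.4 kcal/mol. For 269 counted pairs from 190 reactions of the class, signs aside, the median is 3.2 kcal/mol for a reaction energy's shift and 0.2 kcal/mol for a difference's change, and 0.4 kcal/mol bounds the change in eight pairs out of ten; for the 104 pairs that can be ranked at B3LYP-D3(BJ)/def2-SVP, the ranking at ωB97M-V/def2-TZVP is the same in 98, reversed in none and too close to call in 6; this pair was itself counted for the class. If a further pair from the class is to be judged, take the difference at ωB97M-V/def2-TZVP to be its value at B3LYP-D3(BJ)/def2-SVP: within 0.4 kcal/mol of that value eight times out of ten; of the 104 ranked pairs the ranking survives in 98; for a single reaction energy the median shift is 3.2 kcal/mol: at least twice a difference's 0.2 kcal/mol; what is measured is the change of level, not the error of either level. The rule, applied to this pair, misses by 1.0 kcal/mol, outside the 0.4 kcal/mol allowed; and the 2-pyridyl member keeps the lower reaction energy from B3LYP-D3(BJ)/def2-SVP to ωB97M-V/def2-TZVP.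

How often such an estimate holds was counted on some computed cases of the class; for further cases it may hold less often.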